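`COC(=O)c1ccc([C:8](=[O:4])[N:6](C)[SiH3:5])cc1`

The amide nitrogen N6 of `COC(=O)c1ccc([C:8](=[O:4])[N:6](C)[SiH3:5])cc1` bears a methyl group and a silyl group, whose silicon Si5 carries three hydrogen atoms. Its neighbour, the carbonyl carbon C8, bears the doubly bonded oxygen O4 and a benzene ring. That ring holds a methyl ester group at the position para to C8. The product side is drawn as `COC(=O)c1ccc(/[C:8]([O:4][SiH3:5])=[N:6]\C)cc1`. As drawn, from left to right, this step is a 1,3-shift of a silyl group from nitrogen to oxygen.

The reactant is a tertiary amide with silicon on its nitrogen: N6 has three single bonds, to C8, to the methyl carbon and to Si5, and it carries no hydrogen. Si5 has four single bonds, three to hydrogen and one to N6. O4 is terminal, with C8 as its sole bonded partner. The three atoms N6, C8 and O4 form a chain with C8 at its centre, and Si5 stands at the nitrogen end of that chain. Four bonds change. The new bond Si5-O4 forms, and Si5-N6 breaks. N6-C8 rises to a double bond, and C8-O4 drops to a single bond. The product is a silyl imidate: Si5, with its three hydrogen atoms, now stands on O4, and the new double bond has the methyl group on N6 trans to O4 as drawn. The benzene ring, the methyl ester group and the methyl group on N6 appear with the same bonds on both sides of the arrow.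

Gas phase, electronic energies, barriers from the reactant at its lowest located minimum; the geometries come from B3LYP-D3(BJ)/def2-SVP. Between M06-2X/def2-TZVP and ωB97M-V/def2-TZVP this step's barrier moves by -0.8 kcal/mol: from 11.2 kcal/mol to 10.4 kcal/mol. Over 77 steps of the class, computed alike, that change has a median of -1.3 kcal/mol; its middle eight tenths run from -1.7 kcal/mol to -0.8 kcal/mol: this step lies at the upper edge of that span. In eight of ten or more of these steps the class's median, added to the barrier at M06-2X/def2-TZVP, gave the barrier at ωB97M-V/def2-TZVP to within 0.5 kcal/mol: on a next step of the class computed alike allow for that much. For this step the sum is 9.9 kcal/mol and the barrier at ωB97M-V/def2-TZVP 10.4 kcal/mol: 0.5 kcal/mol apart, within the allowance.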